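Question: how high is the barrier for the ring contraction `CC1(C)[N:8]=[CH:1][O:4][CH2:9]1>>CC1(C)[N:8]([CH:1]=[O:4])[CH2:9]1`, and what does its transition state look like, as forecast from the structures alone and as calculated?

The forecaster could see the two drawn structures, the list of bonds that change, and the level and medium of the calculation. It could see no energy, no length and no bond order. The structures say this. The reactant `CC1(C)[CH2:9][O:4][CH:1]=[N:8]1` is a ring of five atoms in which the methylene carbon C9 is bonded to the ring oxygen O4, and O4 is bonded to C1, which is doubly bonded to N8. The carbon that bears the two methyl groups joins N8 to C9. In the product `CC1(C)[CH2:9][N:8]1[CH:1]=[O:4]` that carbon, N8 and C9 make a ring of three atoms, and N8 carries a formyl group made of C1 and O4. C9-O4 breaks and C9-N8 forms. In the drawings O4-C1 rises to a double bond and C1-N8 drops to a single bond. The reacting atoms C9, O4, C1 and N8 make a ring of four atoms at the transition state.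

The forecaster reasoned that N8 would have to reach C9 from a poor angle, since the two are already held close through the carbon with the methyl groups. It pictured C9 as shared between O4 and N8 in a tight arrangement. The forecaster judged that the oxygen should be a reluctant leaving group on a saturated carbon. It thought that the small ring of the product would cost energy, and that the two methyl groups could help only slightly by pressing N8 toward C9. The forecaster concluded that the barrier should be very high. The forecaster assumed a product above the reactant in energy and expected a transition state close to the product. It expected the breaking bond to be stretched beyond its normal length, and it expected the forming bond to be still long but already engaged, at the same distance.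

Now the calculation, geometry to begin with. The carbon-oxygen bond starts as C9-O4 at 1.44 Å at the reactant end of the path. The saddle point shows 2.12 Å for C9-N8 and 2.37 Å for C9-O4 at the transition state. The new bond ends as C9-N8 at 1.44 Å at the product end of the path. A convention is needed for how far each bond has gone: bond orders are Wiberg bond orders in the IAO basis and charges are IAO charges, at B3LYP-D3(BJ)/def2-SVP. By this count, C9-O4 has covered 76% of the way to its product bond order at the transition state, while C9-N8 has covered 46% of the way to its product bond order. Around the formyl carbon the calculation gives O4-C1 with a bond order of 1.56 and C1-N8 with a bond order of 1.42. On the sequence, along the path C9-N8 lags behind C9-O4, and along the path the bonds change in one stage.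

The energies need a convention as well: unless something else is named, an energy here is an electronic energy at ωB97M-V/def2-TZVP on geometries from B3LYP-D3(BJ)/def2-SVP in the gas phase, and a barrier is counted from the minimum at the reactant end of the path. The calculation gives a 60.2 kcal/mol barrier in electronic energy above the minimum at the reactant end of the path at ωB97M-V/def2-TZVP//B3LYP-D3(BJ)/def2-SVP in the gas phase. Across the step it gives a reaction energy of 14.9 kcal/mol in electronic energy between the minima at the two ends of the path at ωB97M-V/def2-TZVP//B3LYP-D3(BJ)/def2-SVP in the gas phase.

The verdicts follow, guess by guess. On the barrier, the blind forecast of 65.0 kcal/mol for the barrier in electronic energy above the minimum at the reactant end of the path at ωB97M-V/def2-TZVP//B3LYP-D3(BJ)/def2-SVP in the gas phase came out 4.8 kcal/mol too high. On the forming bond, the blind forecast of 2.00 Å for C9-N8 at the transition state came out 0.12 Å too short, which counts as a hit. On the breaking bond, the forecast of 2.00 Å for C9-O4 came out 0.37 Å too short. On the position along the path, the blind forecast that the transition state would be late holds: the transition state is late.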